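On seeing `C=[C:2]=[N:6][CH:8](C)C` and `[NH:7]=[C:3]=O`, the forecaster thought of a group transfer of the ene type. The forecaster pictured the six reacting atoms closing into a cyclic arrangement at the transition state. It mistook C2 for a nucleophilic carbon, though the central carbon of a ketenimine is electrophilic, and it reasoned that C3 would be strongly electrophilic. The forecaster expected the new carbon-carbon contact to be fairly short at the transition state. The breaking bond to hydrogen was expected to be stretched but not broken. The forecaster argued that the two methyl groups on C8 should weaken the bond to H8 somewhat and should stabilise the developing imine. The forecaster judged that the product should be considerably more stable than the reactants, and it reasoned that the demands of alignment in the cyclic arrangement would nevertheless keep the barrier from being small. Its guess for the position of the transition state was central.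

What the drawn structures themselves say is this. In the labelled reaction `C=[C:2]=[N:6][CH:8](C)C.O=[C:3]=[NH:7]>>C=[C:2]([C:3](=O)[NH2:7])[N:6]=[C:8](C)C`, C3-C2 forms, N7-H8 forms and C8-H8 breaks. The single product is `C=[C:2]([N:6]=[C:8](C)C)[C:3]([NH2:7])=O`, in which C2 carries the amide group and N6 is doubly bonded to C8. At the transition state the reacting atoms form a ring of six atoms.

The RGD1 data set gives the saddle point and the energies: electronic energies at B3LYP-D3/TZVP in the gas phase, each side as the set optimised it, each molecule on its own. Ours, on the set's geometries, are the bond orders (Wiberg, IAO basis) and the IAO charges, at B3LYP-D3(BJ)/def2-SVP. The set assigned the saddle point to this reaction with a trained classifier, and it reports no path followed from it at a DFT level.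

The geometry of the saddle point comes before the energies, and the carbon-carbon contact is the natural place to begin. The optimised structure has C3-C2 at 2.22 Å at the transition state. On this distance, the forecast of 1.95 Å for C3-C2 is 0.27 Å shorter than the calculated value. The hydrogen sits between its two partners, with C8-H8 at 1.37 Å and N7-H8 at 1.30 Å. For the breaking bond, the forecast of 1.32 Å for C8-H8 is 0.05 Å shorter than the calculated value and counts as a hit.

Bond orders describe the same picture in another currency. The analysis assigns a bond order of 0.28 for C3-C2, and the bond order of C3-C2 at the transition state, 0.28, is smaller than that of N7-H8, 0.45. Expressed as shares of the whole change, C3-C2 has made 29% of its change in bond order at the transition state, and C8-H8 has made 56% of its change in bond order. For the third bond, N7-H8 has made 50% of its change in bond order. At the transition state, C8-H8 is further along than C3-C2. The three forming and breaking bonds have made 45% of their change in bond order on average at the transition state. As to where the saddle point lies between the two sides, the blind forecast that the transition state would be central holds: this is a central transition state.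

The energies remain. Between reactants and product the calculation finds a -25.4 kcal/mol reaction energy. The back reaction faces a 72.0 kcal/mol reverse barrier above the product. In the forward direction the data set has a barrier above the separate reactants that comes to 46.6 kcal/mol. Here the blind forecast of 27.0 kcal/mol for the barrier lies 19.6 kcal/mol under the calculated value.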